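At the reactant end of the path there are two molecules, and neither new bond exists yet. The reaction as drawn is `C/[N+:10]([CH2-:5])=[CH:2]/[C:8](C)=[O:1].C[C:6]#[C:7]C=O>>C[N:10]1[CH2:5][C:6](C)=[C:7](C=O)[C@H:2]1[C:8](C)=[O:1]`. As drawn, from left to right, this step is a 1,3-dipolar cycloaddition of an azomethine ylide to an alkyne.

Take the left-hand molecule. N10 carries a methyl group and a formal positive charge. It is double-bonded to C2 and single-bonded to C5, and C5 is a methylene end with a formal negative charge. C2 holds one hydrogen and the ketone carbon C8, which carries O1 and a methyl group. The right-hand molecule is an alkyne: C6 carries a methyl group, C7 carries an aldehyde group, and C7-C6 is the triple bond.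

Now read across the arrow. Two bonds form: C5-C6 and C2-C7. As drawn, C7-C6 drops to a double bond and C2-N10 drops to a single bond. The drawn product is a five-membered ring of one nitrogen and four carbons. N10 stands in that ring, joined to C5 and C2, and keeps its methyl group. C6 keeps its methyl group and C7 its aldehyde group, so those two groups end up on neighbouring ring carbons. The ketone group stays on C2.

For the numbers, energies are given in electronic energy at B3LYP-D3(BJ)/def2-SVP in the gas phase and a barrier is counted from the complex of the two partners, unless something else is named. Also, by bond order is meant the Wiberg bond order in the IAO basis, by charge the IAO charge. The atoms to watch are the pairs C2 with C7 and C5 with C6. In the calculation, the point at 1% of the stretch of the path in which the bonds change has an electronic energy at B3LYP-D3(BJ)/def2-SVP in the gas phase of 5.7 kcal/mol above the complex of the two partners, with 2.88 Å for C2-C7 (bond order 0.03), 2.64 Å for C5-C6 (0.08).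

Where does the transition state lie? The transition state comes at 25% of the stretch of the path in which the bonds change. How high is the climb to it? The climb comes out as a 10.0 kcal/mol barrier in electronic energy above the complex of the two partners at B3LYP-D3(BJ)/def2-SVP in the gas phase. Beside it stands an 11.5 kcal/mol barrier in electronic energy above the complex of the two partners at ωB97M-V/def2-TZVP//B3LYP-D3(BJ)/def2-SVP in the gas phase. Is this transition state early or late? Early or late is judged here by the bond orders: on average the two forming bonds have come 24% of their way at the transition state (early under 40%, late over 60%), which makes it early; the place on the way, in per cent of the stretch, is a second measure.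

Do C5-C6 and C2-C7 change together or one after the other? Along the path C5-C6 changes before C2-C7. Along the path the bonds change in one stage. At what point along the way is each new bond halfway through its change? C5-C6 reaches half of its change at 32% of the stretch of the path in which the bonds change, and C2-C7 reaches half of its change at 70% of that stretch. Which of the two stands further along at the transition state? At the transition state, C5-C6 is further along than C2-C7.

The pairs to check again are C2 with C7 and C5 with C6. On the computed path, the point at 99% of the stretch of the path in which the bonds change has an electronic energy at B3LYP-D3(BJ)/def2-SVP in the gas phase of 31.5 kcal/mol below the complex of the two partners, with 1.58 Å for C2-C7 (bond order 0.90), 1.54 Å for C5-C6 (0.98). At 99% of that stretch the path is not yet at its end: the energy there lies 23.9 kcal/mol above the minimum at the product end of the path. The calculation gives a reaction energy that comes to -55.4 kcal/mol in electronic energy between the minima at the two ends of the path at B3LYP-D3(BJ)/def2-SVP in the gas phase.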